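The forecaster thought of a poor match on first seeing these two structures: `FC(F)(F)/[CH:2]=[CH:1]/[CH:5]=[CH2:3].CN(C)C(=O)[C:8]#[CH:7]>>CN(C)C(=O)[C:8]1=[CH:7][C@H:2](C(F)(F)F)[CH:1]=[CH:5][CH2:3]1`.

As drawn, from left to right, this step is a Diels-Alder reaction with an alkyne as the dienophile.

Turning an acyl group about its bond to the alkyne carbon can give more than one saddle point, and only one of them is given here, so its barrier is not shown to be the lowest; a check of eight reactions of amide, aldehyde, trifluoromethyl ketone and diester alkynes (b3lyp-d3bj with def2-svp, up to five starts each) found two to four, the two lowest about the same in height on six, close on two.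

Partner A is `[CH2:3]=[CH:5]/[CH:1]=[CH:2]/C(F)(F)F`, which bears C1, C2, C3 and C5, and partner B is `[CH:7]#[C:8]C(=O)N(C)C`, which bears C7 and C8.

Let us read the drawing before anything else. Partner A carries the trifluoromethyl group on C2, and partner B carries the dimethylamide group on C8. The new bonds C3-C8 and C2-C7 form, and the drawn product holds a ring of six carbons. In that ring C5-C1 rises to a double bond, C3-C5 drops to a single bond, C1-C2 drops to a single bond and C8-C7 drops from a triple to a double bond.

Now we follow the forecaster's reasoning. The forecaster reasoned that the trifluoromethyl group would make the four-carbon unit of partner A less electron-rich. It reasoned that the dimethylamide group would draw electrons from the alkyne of partner B. The forecaster thought the orbital interaction between two such electron-poor partners would be weak. The forecaster judged an alkyne to be a more reluctant partner than the corresponding alkene. It expected the pairing of C2 with C7 to put the trifluoromethyl group right at a forming bond. The forecaster concluded that the barrier would be high.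

On the geometry, the forecaster reasoned that the amide would make C7 the more electrophilic alkyne carbon. It expected the trifluoromethyl group to deactivate C2 and to stand in the way there. C3-C8 should then be the shorter forming bond, and C2-C7 should be the longer one. The forecaster pictured both bonds partly made, and it judged the transition state to be central.

Now we turn to the calculation. It locates a saddle point with a single imaginary frequency of 453i cm-1, and the path has a single stage. We begin with the geometry. The optimised structure has C3-C8 at 2.33 Å at the transition state. For this bond, the forecast of 2.18 Å for C3-C8 proved 0.15 Å too short, which counts as a hit. The other forming bond comes out with C2-C7 at 2.23 Å, and the forecast of 2.30 Å for C2-C7 proved 0.07 Å too long, which counts as a hit. Even so, the guess that C3-C8 would be the shorter forming bond does not hold: C2-C7 is the shorter one. The path closes with C3-C8 at 1.50 Å at the product end of the path and C2-C7 at 1.51 Å.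

How far have the bonds come? By bond order is meant the Wiberg bond order in the IAO basis, by charge the IAO charge, at B3LYP-D3(BJ)/def2-SVP. The two forming bonds carry a bond order of 0.26 for C3-C8 at the transition state and a bond order of 0.32 for C2-C7. On average the two forming bonds stand at 29% of their change in bond order, and we note a synchronicity of 0.90 at the transition state. Within partner A we find a bond order of 1.33 for C5-C1 at the transition state, a bond order of 1.58 for C3-C5 and a bond order of 1.51 for C1-C2. Partner B shows a bond order of 2.48 for C8-C7. On the look of the saddle point, the blind forecast that the transition state would be central does not hold: this is an early transition state.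

That leaves the energies. What follows is free energy (harmonic, 1 atm) at PBE0-D3(BJ)/def2-SVP on geometries from B3LYP-D3(BJ)/def2-SVP in the gas phase, with each barrier counted from the separated molecules, wherever nothing else is named. Across the whole step we arrive at a reaction energy that comes to -59.3 kcal/mol in free energy (harmonic, 1 atm) between the separate, relaxed molecules of the two sides at PBE0-D3(BJ)/def2-SVP//B3LYP-D3(BJ)/def2-SVP in the gas phase.

What does it cost to bring the partners into their transition-state shapes? The 16.3 kcal/mol of electronic energy to distort partner A, the 10.2 kcal/mol of electronic energy to distort partner B and the electronic interaction energy of -14.2 kcal/mol between them add up to the barrier of 12.3 kcal/mol in electronic energy above the separated molecules at B3LYP-D3(BJ)/def2-SVP in the gas phase.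

How high is the climb in free energy? The barrier in free energy (harmonic, 1 atm) above the separated molecules in the gas phase, always with the saddle point and the minima on both sides as optimised at B3LYP-D3(BJ)/def2-SVP, comes to 26.0 kcal/mol at B3LYP-D3(BJ)/def2-SVP, 29.9 kcal/mol at B3LYP-D3(BJ)/def2-TZVP, 27.3 kcal/mol at PBE0-D3(BJ)/def2-TZVP, 32.5 kcal/mol at ωB97X-D/6-311+G(d,p) and 24.3 kcal/mol at PBE0-D3(BJ)/def2-SVP. The blind forecast of 33.0 kcal/mol for the barrier in free energy (harmonic, 1 atm) above the separated molecules at PBE0-D3(BJ)/def2-SVP//B3LYP-D3(BJ)/def2-SVP in the gas phase proved 8.7 kcal/mol too high. With the geometries unchanged, a better level, ωB97M-V/def2-TZVP, gives this step a reaction energy of -47.3 kcal/mol in free energy.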